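`N=[S@]1(=O)CC[C@@]2(CC1)c1c(ccc(N(C[CH:2]=[CH2:5])C(=O)c3cccnc3)[c:6]1)N(S(=O)(=O)c1ccc(F)cc1)[C@H]2C1CC1`

How high is the barrier when the radical carbon C6 in this molecule attacks its allyl group?

Let us begin with the drawing: `N=[S@]1(=O)CC[C@@]2(CC1)c1c(ccc(N(C[CH:2]=[CH2:5])C(=O)c3cccnc3)[c:6]1)N(S(=O)(=O)c1ccc(F)cc1)[C@H]2C1CC1>>N=[S@]1(=O)CC[C@@]2(CC1)c1c(ccc3[c:6]1[C@H:2]([CH2:5])CN3C(=O)c1cccnc1)N(S(=O)(=O)c1ccc(F)cc1)[C@H]2C1CC1`. C6 is the benzene ring carbon that carries the unpaired electron. One neighbour of C6 bears the amide nitrogen, and that nitrogen also carries the allyl group. The other neighbour of C6 bears the quaternary spiro carbon of the sulfur-containing ring. C2 is the inner alkene carbon, with one hydrogen, and C5 is the terminal methylene. One bond forms, C2-C6, and C5-C2 turns into a single bond.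

The reaction is a five-membered ring closure by an aryl radical on an allyl group.

The forecaster reasoned that an aryl radical of this kind would be very reactive and unstabilised. It expected a large release of energy, so the transition state should be early. The forecaster inferred a small barrier from the speed of simple aryl radical closures. The forecaster judged that the spiro ring beside C6 would add to the barrier. It expected a forming bond somewhat shorter than in intermolecular additions, since the ring closure should constrain it.

Now look at the saddle point. The optimised structure shows C2-C6 at 2.29 Å at the transition state, set beside C2-C6 of length 1.52 Å at the path's product end. The blind guess of 2.30 Å for C2-C6 in the transition state ended up 0.01 Å too long. The alkene bond appears in three pictures: C5-C2 measuring 1.33 Å at the path's start, C5-C2 measuring 1.35 Å at the saddle and C5-C2 measuring 1.49 Å at the product end of the path.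

So, how high is it? The scale is gas-phase electronic energy, from the reactant-side minimum. Energies and coordinates come from a neural network potential, OrbMol v2. The calculation finds a barrier of 4.1 kcal/mol. The blind forecast of 6.0 kcal/mol for the barrier ended up 1.9 kcal/mol too high. For the step as a whole, the computed energies give a reaction energy that comes to -30.1 kcal/mol from one end of the path to the other. The barrier rests on a single starting conformer. The potential was fitted to ωB97M-V/def2-TZVPD.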